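`N#Cc1cccc(-c2cc[c:6](-[c:8]3[n:3][o:2][c:1](=O)[o:5]3)cn2)c1`

Note to self, start with what hangs on C6, a pyridine carbon: a five-membered ring attached through its carbon C8, drawn here: `N#Cc1cccc(-c2cc[c:6](-[c:8]3[n:3][o:2][c:1](=O)[o:5]3)cn2)c1>>N#Cc1cccc(-c2cc[c:6]([N:3]=[C:8]=[O:5])cn2)c1.O=[C:1]=[O:2]`. As drawn, from left to right, this step is a loss of carbon dioxide from a dioxazolone to an isocyanate (the Lossen type).

Now the surroundings of C6. Its two neighbours in the pyridine are carbons that each carry a hydrogen, and one of those two is bonded to the pyridine nitrogen. Directly across the pyridine from C6 stands the carbon bearing the second aryl ring, a benzene ring with a cyano group meta to the link. None of the bonds of that benzene ring or its cyano group changes.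

Next, the five-membered ring. Going round from C8, the atoms are N3, O2, C1 and O5, and O5 closes back to C8. C8 bears the pyridine and no hydrogen. C1 is the carbonyl carbon: it has an unlabelled oxygen outside the ring and sits between O2 and O5. The ring has one nitrogen-oxygen bond, N3-O2. The drawing has no formal charge on any atom of the reactant or of either product.

One molecule goes in and two come out. Three bonds break: C6-C8, N3-O2 and C1-O5. One bond forms: C6-N3. C8-O5 rises to a double bond, and O2-C1 rises to a double bond. The five-membered ring is gone. C6 now bears N3, the isocyanate is new, with C8 between N3 and O5, and C1 bears O2 and its carbonyl oxygen in a separate molecule of carbon dioxide.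

Both barriers count from the reactant at its lowest located minimum, at B3LYP-D3(BJ)/def2-SVP in the gas phase, with geometries and harmonic frequencies of that level; in this class one molecule passes through the saddle point. Zero-point energy is what a molecule's vibrations keep at absolute zero; a barrier takes in its change from starting point to saddle point. This reaction's barrier: 42.0 kcal/mol in electronic energy, 38.8 kcal/mol with zero-point energy; the correction is -3.2 kcal/mol. Over 233 counted reactions of the class: a median of -3.2 kcal/mol, -3.3 kcal/mol to -3.0 kcal/mol for four in five. Among these reactions a correction of -3.2 kcal/mol brought the electronic barrier to the one with zero-point energy, within a margin of 0.2 kcal/mol, in at least four cases in five. For this reaction the median correction gives 38.8 kcal/mol, the computed barrier 38.8 kcal/mol: a gap of 0.0 kcal/mol, inside the margin.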